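What is the barrier of the step `COc1cc[n:9]cc1.CCC[CH2:7][Cl:3]>>CCC[CH2:7][n+:9]1ccc(OC)cc1.[Cl-:3]`, and what happens to that number when the kind of energy, the level or the medium is changed?

As drawn, N9 is the ring nitrogen of `COc1cc[n:9]cc1`, and a methoxy group sits on the ring carbon para to it. C7 is the methylene end of the chain in `CCC[CH2:7][Cl:3]`; it carries Cl3 and a propyl group. N9-C7 forms and C7-Cl3 breaks, which gives the cation `CCCC[n+]1ccc(OC)cc1` with a formal positive charge on the ring nitrogen, and the anion `[Cl-]`.

As drawn, from left to right, this step is a Menshutkin-type alkylation of an azine at nitrogen by an alkyl halide.

From these structures the forecaster reasoned that a step separating charge depends on a polar continuum. It expected the continuum to stabilise the two ions enough for a negative reaction energy. The forecaster thought that the methoxy group would make N9 a stronger nucleophile and would lower the barrier. It thought that the propyl chain on C7 would raise the barrier relative to a methyl halide. The forecaster judged chloride a reasonable but not excellent leaving group, and it expected that leaving group to keep the barrier up.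

The level is ωB97M-V/def2-TZVP//B3LYP-D3(BJ)/ma-def2-SVP (with p functions on hydrogen) in a conductor-like polarizable continuum model of acetonitrile and the energies are given in electronic energy, unless something else is named; a barrier is counted from the separated molecules; the geometries were optimised in that medium too. The calculation gives an 18.4 kcal/mol barrier in electronic energy above the separated molecules at ωB97M-V/def2-TZVP//B3LYP-D3(BJ)/ma-def2-SVP (with p functions on hydrogen) in a conductor-like polarizable continuum model of acetonitrile. The blind forecast of 25.0 kcal/mol for the barrier in electronic energy above the separated molecules at ωB97M-V/def2-TZVP//B3LYP-D3(BJ)/ma-def2-SVP (with p functions on hydrogen) in a conductor-like polarizable continuum model of acetonitrile lies 6.6 kcal/mol over the calculated value.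

The kinds of energy come next, starting from that bare electronic value. The first correction gives an 18.5 kcal/mol barrier in electronic energy with zero-point energy above the separated molecules at ωB97M-V/def2-TZVP//B3LYP-D3(BJ)/ma-def2-SVP (with p functions on hydrogen) in a conductor-like polarizable continuum model of acetonitrile. Next comes an 18.8 kcal/mol barrier in enthalpy above the separated molecules at ωB97M-V/def2-TZVP//B3LYP-D3(BJ)/ma-def2-SVP (with p functions on hydrogen) in a conductor-like polarizable continuum model of acetonitrile. The kind after that brings a 28.9 kcal/mol barrier in free energy (harmonic, 1 atm) above the separated molecules at ωB97M-V/def2-TZVP//B3LYP-D3(BJ)/ma-def2-SVP (with p functions on hydrogen) in a conductor-like polarizable continuum model of acetonitrile. Going from electronic energy to free energy (harmonic, 1 atm) at B3LYP-D3(BJ)/ma-def2-SVP (with p functions on hydrogen) in a conductor-like polarizable continuum model of acetonitrile raises the barrier, counted from the separated molecules, by 10.5 kcal/mol.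

The treatment of low modes after Grimme gives each vibration an entropy between that of a harmonic oscillator and that of a free rotor, closer to the rotor the softer the vibration, while zero-point energy and enthalpy stay harmonic. With that treatment the barrier stands as a 30.8 kcal/mol barrier in free energy (low modes after Grimme, 1 atm) above the separated molecules at ωB97M-V/def2-TZVP//B3LYP-D3(BJ)/ma-def2-SVP (with p functions on hydrogen) in a conductor-like polarizable continuum model of acetonitrile.

The standard state is the remaining choice. The harmonic count comes to a 27.1 kcal/mol barrier in free energy (harmonic, 1 M) above the separated molecules at ωB97M-V/def2-TZVP//B3LYP-D3(BJ)/ma-def2-SVP (with p functions on hydrogen) in a conductor-like polarizable continuum model of acetonitrile. The count with the softened modes comes to a 28.9 kcal/mol barrier in free energy (low modes after Grimme, 1 M) above the separated molecules at ωB97M-V/def2-TZVP//B3LYP-D3(BJ)/ma-def2-SVP (with p functions on hydrogen) in a conductor-like polarizable continuum model of acetonitrile.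

The level of theory is the next question. Keeping the structures of the saddle point and of the minima on both sides as B3LYP-D3(BJ)/ma-def2-SVP (with p functions on hydrogen) gave them, the barrier in electronic energy above the separated molecules in a conductor-like polarizable continuum model of acetonitrile is 11.5 kcal/mol at B3LYP-D3(BJ)/ma-def2-SVP (with p functions on hydrogen), 17.4 kcal/mol at PBE0-D3(BJ)/def2-TZVP, 18.7 kcal/mol at ωB97X-D/def2-TZVP and 18.4 kcal/mol at ωB97M-V/def2-TZVP.

The medium enters last. Going from the gas phase to a conductor-like polarizable continuum model of acetonitrile at B3LYP-D3(BJ)/ma-def2-SVP (with p functions on hydrogen), both on the geometries optimised in a conductor-like polarizable continuum model of acetonitrile, in electronic energy, lowers the barrier, counted from the separated molecules, by 6.7 kcal/mol. Two further continua complete the comparison. Going from the gas phase to a conductor-like polarizable continuum model of dichloromethane at B3LYP-D3(BJ)/ma-def2-SVP (with p functions on hydrogen), both on the geometries optimised in a conductor-like polarizable continuum model of acetonitrile, in electronic energy, lowers the barrier, counted from the separated molecules, by 6.0 kcal/mol. Going from the gas phase to a conductor-like polarizable continuum model of water at B3LYP-D3(BJ)/ma-def2-SVP (with p functions on hydrogen), both on the geometries optimised in a conductor-like polarizable continuum model of acetonitrile, in electronic energy, lowers the barrier, counted from the separated molecules, by 6.9 kcal/mol.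

What remains is where the step leads. The path closes with a reaction energy of -17.2 kcal/mol in electronic energy between the minima at the two ends of the path at ωB97M-V/def2-TZVP//B3LYP-D3(BJ)/ma-def2-SVP (with p functions on hydrogen) in a conductor-like polarizable continuum model of acetonitrile. The same path shows a reaction energy of -24.5 kcal/mol in electronic energy between the minima at the two ends of the path at B3LYP-D3(BJ)/ma-def2-SVP (with p functions on hydrogen) in a conductor-like polarizable continuum model of acetonitrile. The step has a reaction energy of -15.1 kcal/mol in electronic energy between the separate, relaxed molecules of the two sides at ωB97M-V/def2-TZVP//B3LYP-D3(BJ)/ma-def2-SVP (with p functions on hydrogen) in a conductor-like polarizable continuum model of acetonitrile. The blind forecast of -6.0 kcal/mol for the reaction energy in electronic energy between the separate, relaxed molecules of the two sides at ωB97M-V/def2-TZVP//B3LYP-D3(BJ)/ma-def2-SVP (with p functions on hydrogen) in a conductor-like polarizable continuum model of acetonitrile lies 9.1 kcal/mol over the calculated value.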